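The drawn structures come first: `S1CC(/C=C2\CCN(C2=O)C[C:3]#[CH:7])=C(C(O)=O)N2C(=O)[C@H]([C@@H]12)NC(/C(=N\O)c1csc(N)n1)=O.[N:9](C1CCCCC1)=[N+:4]=[N-:8]>>[C@@H]1(NC(=O)/C(c2nc(sc2)N)=N\O)C(N2[C@@H]1SCC(/C=C1/C(N(CC1)C[c:3]1[cH:7][n:9](C3CCCCC3)[n:4][n:8]1)=O)=C2C(=O)O)=O`.

On the left, the substrate carries a terminal alkyne, with C3 triple-bonded to C7. C7 bears the one hydrogen, and C3 is joined to a methylene group on a ring amide nitrogen. The cyclohexyl azide offers a chain of three nitrogens: N9 stands on the cyclohexyl ring, N4 has the formal positive charge and N8 the formal negative one. On the right, C3, C7, N9, N4 and N8 are closed into a ring. Two bonds form, C7-N9 and C3-N8. The rest of the substrate, with its carboxylic acid, aminothiazole and oxime, is drawn unchanged on both sides.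

The reaction is a cycloaddition of an azide to a terminal alkyne that gives the 1,4-triazole.

The forecaster had the drawings, the bonds that change, the method and what was asked, but no number. It reasoned that neither partner was activated. The forecaster judged the propargylic methylene on the amide nitrogen a weak inductive acceptor and the azide a plain alkyl azide. The forecaster assumed that the distant core would have little electronic effect but could offer some attractive contact with the azide or its cyclohexyl ring. Such attraction should pull the barrier slightly down, since the energy would be counted from the separated molecules in the gas phase. It expected the lack of activation to keep the barrier up, and it expected the neglect of entropy and the long-range attraction to bring it down.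

For the geometry, the step should be strongly exothermic and its transition state should be early, with both forming bonds long. The forecaster mistook N8 for the nucleophilic end, which in an azide is the substituted nitrogen, here N9, and reasoned that N9 would be hindered by the secondary cyclohexyl carbon. It expected C3-N8 to be slightly shorter than C7-N9 despite the substituent on C3.

A neural network potential named OrbMol v2 provided both energies and geometries. The potential approximates ωB97M-V with def2-TZVPD. A small network taught on related steps at the potential's target DFT level corrected both geometries and energies. Values are gas-phase electronic energy, measured from the separated molecules.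

For this cycloaddition the calculation yields a 19.5 kcal/mol barrier. The blind guess of 19.0 kcal/mol for the barrier proved 0.5 kcal/mol too low. The overall change comes with an energy of reaction of -78.0 kcal/mol between the isolated, relaxed molecules of both sides. The barrier comes from a single starting conformer.

Now the saddle point itself. GFN2-xTB provided the Wiberg bond orders and the charges. In the alkyne unit the optimised structure has a bond order of 2.59 for C7-C3 in the transition state. The azide chain carries a bond order of 1.47 for N9-N4 and a bond order of 2.10 for N4-N8. The two new bonds stand at a bond order of 0.28 for C7-N9 and a bond order of 0.25 for C3-N8.

In the product, the new bonds show C7-N9 of length 1.35 Å at the end of the path and a C3-N8 distance of 1.36 Å at the path's product end. The saddle point, computed on the same footing, has a C7-N9 distance of 2.08 Å at the saddle point. The guess of 2.22 Å for C7-N9 turned out 0.14 Å too long. C7-N9 at the transition state, 2.08 Å, is shorter than C3-N8, 2.23 Å. The blind forecast of 2.14 Å for C3-N8 in the transition state was 0.09 Å too short.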